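Two bonds have to break in `CC[C:7]1=[CH:5][CH2:3][N:9]=[N:2][C@@H:1]1c1ccccc1>>CC/[C:7]([CH:5]=[CH2:3])=[CH:1]/c1ccccc1.[N:9]#[N:2]`: C3-N9 and C1-N2. Each joins a ring carbon to one of the two nitrogens, N2 and N9, which are doubly bonded to each other in the reactant `CC[C:7]1=[CH:5][CH2:3][N:9]=[N:2][C@@H:1]1c1ccccc1`. That reactant is a six-membered ring of C1, N2, N9, C3, C5 and C7; C1 carries the phenyl group and C7 the ethyl group.

As drawn, from left to right, this step is a retro-Diels-Alder loss of dinitrogen from a 3,6-dihydropyridazine to a diene.

Once both ring bonds are gone, N2 and N9 leave as dinitrogen, `[N:9]#[N:2]`, and N2-N9 rises to a triple bond. In the remaining carbon chain, C5-C7 drops to a single bond, while C3-C5 and C7-C1 each rise to a double bond. The carbon product is the diene `C=C/C(=C\c1ccccc1)CC`.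

The saddle point and the minima on both sides of it were optimised at B3LYP-D3(BJ)/def2-SVP. Each of the other two levels, M06-2X/6-31G(d) and PBE0-D3(BJ)/def2-SVP, is a single point on those structures. The level is B3LYP-D3(BJ)/def2-SVP in the gas phase and the energies are given in electronic energy, unless something else is named; a barrier is counted from the reactant at its lowest located minimum.

How high does the saddle point stand above the reactant, and what becomes of that number when the same structures are taken to another level? Which way does it shift at each of the two single-point levels, and by how much?

In electronic energy in the gas phase, the change from B3LYP-D3(BJ)/def2-SVP to M06-2X/6-31G(d)//B3LYP-D3(BJ)/def2-SVP raises the barrier, counted from the reactant at its lowest located minimum, by 3.6 kcal/mol. For the other single-point level, in electronic energy in the gas phase, the change from B3LYP-D3(BJ)/def2-SVP to PBE0-D3(BJ)/def2-SVP//B3LYP-D3(BJ)/def2-SVP raises the barrier, counted from the reactant at its lowest located minimum, by 4.1 kcal/mol.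

For the saddle point of this loss of dinitrogen, keeping the structures of the saddle point and of the minima on both sides as B3LYP-D3(BJ)/def2-SVP gave them, the barrier in electronic energy above the reactant at its lowest located minimum in the gas phase is 10.3 kcal/mol at B3LYP-D3(BJ)/def2-SVP, 14.0 kcal/mol at M06-2X/6-31G(d) and 14.4 kcal/mol at PBE0-D3(BJ)/def2-SVP.

A further question concerns the two ends of the step: what energy lies between the ring and the diene with dinitrogen? The overall step carries a reaction energy in electronic energy between the separate, relaxed molecules of the two sides at B3LYP-D3(BJ)/def2-SVP in the gas phase that comes to -31.8 kcal/mol. Next in the same order of levels comes a reaction energy in electronic energy between the separate, relaxed molecules of the two sides at M06-2X/6-31G(d)//B3LYP-D3(BJ)/def2-SVP in the gas phase that comes to -31.6 kcal/mol. Then comes a reaction energy in electronic energy between the separate, relaxed molecules of the two sides at PBE0-D3(BJ)/def2-SVP//B3LYP-D3(BJ)/def2-SVP in the gas phase that comes to -24.0 kcal/mol.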